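`CCOC(=O)C[N:3](C)C.[CH3:1][Br:6]`

Note to self: keep the drawn groups in view before any numbers. N3 is a tertiary amine nitrogen: it carries two methyl groups and a methylene carbon, and that methylene leads on to the ethyl ester group. C1 is a methyl carbon with nothing on it but its hydrogens and Br6. The step as drawn: `CCOC(=O)C[N:3](C)C.[CH3:1][Br:6]>>CCOC(=O)C[N+:3](C)(C)[CH3:1].[Br-:6]`. The step drawn here, read from left to right, is a Menshutkin reaction (an amine with an alkyl halide). N3-C1 forms and C1-Br6 breaks, so three atoms do the work: N3, C1 and Br6. N3 ends up with a formal positive charge and Br6 leaves as bromide.

The forecaster reasoned that the ester carbonyl would draw electron density from N3 and make its lone pair less available. It expected that to raise the barrier, while the bare methyl carbon and the good leaving group should keep it in check. Backside attack of N3 on C1 should give a single transition state and a path in one stage. The forecaster assumed that the two bond changes were coupled, so it expected them to go together. It reasoned that charge separation would leave the product only mildly downhill, so the transition state should be central.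

Now to the calculation. The level is B3LYP-D3(BJ)/ma-def2-SVP (with p functions on hydrogen) in a conductor-like polarizable continuum model of acetonitrile and the energies are given in electronic energy, unless something else is named; a barrier is counted from the complex of the two partners; the geometries were optimised in that medium too. For the bonds, by bond order is meant the Wiberg bond order in the IAO basis.

How many stages does the path run in? The blind forecast that the path would run in one stage holds: the path runs in one stage.

Take the atoms N3, C1 and Br6: 25% into the stretch of the path in which the bonds change, the electronic energy at B3LYP-D3(BJ)/ma-def2-SVP (with p functions on hydrogen) in a conductor-like polarizable continuum model of acetonitrile stands at 6.5 kcal/mol above the complex of the two partners; N3-C1 is 2.34 Å long (bond order 0.19), C1-Br6 is 2.24 Å long (0.73).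

Where does the transition state lie? The transition state comes at 37% of the stretch of the path in which the bonds change. The blind forecast that the transition state would be central does not hold: judged by how far the bond changes have come at the transition state, 36% on average (under 40% early, over 60% late), the transition state is early; the per cent of the stretch says where it lies on the way, which is another measure.

As for the height, the calculation gives a barrier in electronic energy above the complex of the two partners at ωB97M-V/def2-TZVP//B3LYP-D3(BJ)/ma-def2-SVP (with p functions on hydrogen) in a conductor-like polarizable continuum model of acetonitrile that comes to 11.9 kcal/mol. Beside it stands a barrier in electronic energy above the complex of the two partners at B3LYP-D3(BJ)/ma-def2-SVP (with p functions on hydrogen) in a conductor-like polarizable continuum model of acetonitrile that comes to 7.5 kcal/mol. The blind forecast of 21.0 kcal/mol for the barrier in electronic energy above the complex of the two partners at B3LYP-D3(BJ)/ma-def2-SVP (with p functions on hydrogen) in a conductor-like polarizable continuum model of acetonitrile lies 13.5 kcal/mol over the calculated value.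

On the sequence of the two bonds, the blind forecast that the two bonds would change together along the path is left without a verdict here.

Back to N3-C1 and C1-Br6 for a second point: 97% into the stretch of the path in which the bonds change, the electronic energy at B3LYP-D3(BJ)/ma-def2-SVP (with p functions on hydrogen) in a conductor-like polarizable continuum model of acetonitrile stands at 17.2 kcal/mol below the complex of the two partners; N3-C1 is 1.60 Å long (bond order 0.87), C1-Br6 is 2.86 Å long (0.06). The point at 97% of that stretch is not the path's end: its energy stands 7.8 kcal/mol above the minimum at the product end of the path. The step has a reaction energy in electronic energy between the minima at the two ends of the path at B3LYP-D3(BJ)/ma-def2-SVP (with p functions on hydrogen) in a conductor-like polarizable continuum model of acetonitrile that comes to -25.0 kcal/mol. At this level and between these minima, the product lies further downhill than the forecaster expected.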